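Look at the groups on the reacting carbons in `CC(=O)N(C)[C:7]1=[CH:4][CH2:5][C:6](=[O:3])[CH2:9]1>>CC(=O)N(C)[C:7]([CH:4]=[CH2:5])=[CH2:9].[C-:6]#[O+:3]`. C7 carries a nitrogen, and that nitrogen bears a methyl group and an acetyl group. C7 is also one end of the ring double bond; the other end is C4, which bears one hydrogen. C5 and C9 are both methylene carbons, and C6 between them is the ring carbonyl carbon, double-bonded to O3.

The step drawn here, read from left to right, is a cheletropic loss of carbon monoxide from a cyclic ketone to a diene.

The reactant is a five-membered ring, with C7, C4, C5, C6 and C9 in that order around it. Apart from the ring bonds, C4, C5 and C9 carry hydrogen alone, and C6 carries O3 alone. The one group on the ring beyond these is the nitrogen group on C7. The acetyl carbon stands two bonds away from C7, through the nitrogen.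

What has to happen can be read off by going round the ring. Two bonds break: C5-C6 and C9-C6. Both run from C6 to a methylene carbon, so C6 leaves the ring and takes O3 with it. C5 is bonded to C4 and C9 to C7, so each carbon that lets go of C6 stays attached to one end of the old double bond. One molecule goes in and two come out.

The remaining changes are changes of bond order. C5-C4 rises to a double bond. C7-C9 rises to a double bond. C4-C7 drops to a single bond. C6-O3 rises to a triple bond, and the departing carbon monoxide is drawn with a formal negative charge on C6 and a formal positive charge on O3.

The four carbons left behind, C5, C4, C7 and C9, make up an open chain, and that chain is the diene. C5 and C9 are its methylene ends, C4 still bears its one hydrogen, and C7, an inner carbon of the diene, keeps the nitrogen with its methyl and acetyl groups.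

At B3LYP-D3(BJ)/def2-SVP in the gas phase: electronic energies, counted from the minimum at the reactant end of the path; a bond's progress is the share made of its change in Wiberg bond order between the path's two ends.

The step has a barrier of 52.0 kcal/mol and a reaction energy of +28.5 kcal/mol.

The saddle point has C5-C6 at 2.15 Å (bond order 0.39) and C9-C6 at 2.10 Å (bond order 0.42).

The 333 steps of its class, computed alike, have a median of 58% for how far the two breaking bonds have come at the saddle point, and eight of ten lie between 56% and 60%; here it is 58% on the mean: this step lies inside that span.

Cut in two at their median reaction energy, +28.4 kcal/mol, these steps stand so: the less uphill half has its saddle points at a median of 57%, the other half at 58%: within a point of each other: in this class the two halves do not part; this step is of the more uphill half.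

Three classes computed alike, in the order of their median reaction energies, each with that median and with the median of how far the bonds have come at its saddle points: a 1,3-dipolar cycloaddition of a nitrile sulfide to an alkyne, 205 steps: -75.4 kcal/mol, 18%; a 1,3-dipolar cycloaddition of an azimine to an alkene, 45 steps: -26.9 kcal/mol, 39%; this step's class, 333 steps: +28.4 kcal/mol, 58%.

Within 2 points of the median of this step's class: there lie eight of ten or more of its steps, and so much a next step of the class has to allow for. With the geometries unchanged, a better level, ωB97M-V/def2-TZVP, gives this step a reaction energy of +24.0 kcal/mol. At ωB97M-V/def2-TZVP the median reaction energy for this step's class would be about +24 kcal/mol in place of +28.4 kcal/mol. At ωB97M-V/def2-TZVP the median reaction energy for the 1,3-dipolar cycloaddition of a nitrile sulfide to an alkyne would be about -83 kcal/mol in place of -75.4 kcal/mol.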